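`O=C(C(F)(F)F)[C@:5]1(C(F)(F)F)[CH2:4][C:6](=O)[O:3]1`

Two groups sit on C5 in the reaction as drawn, `O=C(C(F)(F)F)[C@:5]1(C(F)(F)F)[CH2:4][C:6](=O)[O:3]1>>O=[C:6]=[O:3].O=C(C(F)(F)F)[C:5](C(F)(F)F)=[CH2:4]`: a trifluoromethyl group and a trifluoroacetyl group. The trifluoroacetyl group joins C5 through its ketone carbon, and that carbon bears a second trifluoromethyl group. C4, the neighbour of C5, is a bare methylene group. C6 carries the carbonyl oxygen of the ring and is bonded to C4 and to O3. O3 closes the ring through its bond to C5. The ring of the reactant has four members. On the right of the arrow stand carbon dioxide and an alkene. That alkene keeps both groups on C5, and C4 there is a methylene end. Read from the drawing, C4-C6 and C5-O3 break, C4-C5 rises to a double bond and O3-C6 rises to a double bond. The transition state of this path has the trifluoroacetyl carbonyl group turned s-trans to the forming C4-C5 double bond.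

As drawn, from left to right, this step is a loss of carbon dioxide from a beta-lactone ([2+2] cycloreversion to an alkene).

From these structures the forecaster reasoned that the substituents would decide the sequence of the bond changes. The forecaster thought that the two groups on C5 would withdraw electrons and destabilise any positive charge building up there. C5-O3 should therefore resist stretching and lag. The forecaster judged C4-C6 to be the weaker bond and mistook it for the more polarised one, which is in fact the carbon-oxygen bond C5-O3. The carbonyl oxygen on C6 should absorb electron density as carbon dioxide began to form. The forecaster pictured carbanion-like character at C4 on such a path. The forecaster mistakenly inferred that conjugation with the groups on C5 would stabilise this character, though the saturated C5 blocks such conjugation. C4-C6 would then stretch first, and C5-O3 would break closer to the product side. The forecaster expected no intermediate minimum, and it concluded that the path would run in one stage through a single transition state. For the barrier, the forecaster thought that the groups on C5 would disfavour ionic polarisation of the ring and raise the barrier. The forecaster reasoned that opening the ring and forming a conjugated product would lower it again. The forecaster pictured C4-C6 as stretched at the transition state, with conjugation developing in the forming alkene. The forecaster concluded that the transition state would be central.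

What matters along the path is how long the two breaking ring bonds are and how much bond order they keep. The level is B3LYP-D3(BJ)/def2-SVP in the gas phase and the energies are given in electronic energy, unless something else is named; a barrier is counted from the minimum at the reactant end of the path. By bond order is meant the Wiberg bond order in the IAO basis. The pair C4-C6 and C5-O3 is the place to look on the climb, where at 52% of the stretch of the path in which the bonds change the electronic energy at B3LYP-D3(BJ)/def2-SVP in the gas phase is 40.4 kcal/mol above the minimum at the reactant end of the path, with C4-C6 at 1.78 Å (bond order 0.60), C5-O3 at 2.03 Å (0.34).

Where along this stretch does the top of the climb lie? The transition state comes at 58% of the stretch of the path in which the bonds change. The saddle point defines a barrier in electronic energy above the minimum at the reactant end of the path at B3LYP-D3(BJ)/def2-SVP in the gas phase that comes to 41.2 kcal/mol. Beside it stands a barrier in electronic energy above the minimum at the reactant end of the path at ωB97M-V/def2-TZVP//B3LYP-D3(BJ)/def2-SVP in the gas phase that comes to 47.7 kcal/mol. For the height of the climb, the blind forecast of 38.0 kcal/mol for the barrier in electronic energy above the minimum at the reactant end of the path at B3LYP-D3(BJ)/def2-SVP in the gas phase came out 3.2 kcal/mol too low. The blind forecast that the transition state would be central does not hold: judged by how far the bond changes have come, the transition state is late.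

Do the two ring bonds change together or one after the other? At the transition state, C5-O3 is further along than C4-C6. C5-O3 reaches half of its change at 45% of the stretch of the path in which the bonds change, and C4-C6 reaches half of its change at 60% of that stretch. Concerning the sequence, the blind forecast that C4-C6 would change before C5-O3 along the path has the numbers leaning against it: they put C5-O3 ahead, though not by enough on every measure for a firm call.

How many stages does the path have, and does any minimum interrupt it? The forecast that the path would run in one stage holds: the path runs in one stage.

Beyond the saddle point, the same two ring bonds remain the thing to look at. Next along the path, at 76% of the stretch of the path in which the bonds change the electronic energy at B3LYP-D3(BJ)/def2-SVP in the gas phase is 33.4 kcal/mol above the minimum at the reactant end of the path, with C4-C6 at 1.98 Å (bond order 0.23), C5-O3 at 2.14 Å (0.07). The point at 76% of that stretch is not the path's end: its energy stands 55.1 kcal/mol above the minimum at the product end of the path. The step has a reaction energy in electronic energy between the minima at the two ends of the path at B3LYP-D3(BJ)/def2-SVP in the gas phase that comes to -21.7 kcal/mol.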